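Notes on a pair of hydrogen shifts on a five-membered nitrogen ring. The methyl member is `C[n:6]1cc(N)[cH:2][cH:8]1>>C[N:6]1[CH+]C(N)=[C-:2][CH2:8]1` and the hydrogen member is `Nc1c[nH:6][cH:8][cH:2]1>>NC1=[C-:2][CH2:8][NH:6][CH+]1`. Reading the drawings: H2 starts on C2, the ring carbon beside the carbon that bears the amino group, and ends on C8, the ring carbon bonded to N6. C2-H2 breaks and C8-H2 forms, and C2, C8 and H2 make a ring of three atoms at the transition state. The product is drawn with a negative formal charge on C2 and a positive one on the other carbon beside N6. The single change is the group on N6. N6 itself receives or gives up no bond to H2; it sits next to C8, one of the reacting atoms.

The forecaster reasoned that positive charge would build up on N6 and its remaining neighbouring carbon on the way to the product. It reasoned that a methyl group on nitrogen would feed electron density toward that charge and steady it. The starting ring was expected to gain less from the methyl group, so the methyl member should have the lower barrier.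

Convention for the energies: the level is ωB97M-V/def2-TZVP//B3LYP-D3(BJ)/def2-SVP in the gas phase and the energies are given in electronic energy, unless something else is named; a barrier is counted from the minimum at the reactant end of the path. On what the swap does, the calculation gives that the barrier in electronic energy above the minimum at the reactant end of the path at ωB97M-V/def2-TZVP//B3LYP-D3(BJ)/def2-SVP in the gas phase of the methyl member and that of the hydrogen member lie 0.2 kcal/mol apart, which counts as about the same. On the forecast: the blind forecast that the methyl member would have the lower barrier does not hold: the barrier in electronic energy above the minimum at the reactant end of the path at ωB97M-V/def2-TZVP//B3LYP-D3(BJ)/def2-SVP in the gas phase for the hydrogen member, 70.0 kcal/mol, and that for the methyl member, 70.2 kcal/mol, are about the same.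

Now the transition states, one member at a time. For the bookkeeping, charges are IAO charges and bond orders are Wiberg bond orders in the IAO basis, at B3LYP-D3(BJ)/def2-SVP. C8 is the reacting atom beside N6. C8-H2 is the bond to ask about, against C2-H2. The calculation finds that at the transition state of the methyl member, C2-H2 and C8-H2 are about equally far along, and that at the transition state of the hydrogen member, C2-H2 and C8-H2 are about equally far along. Side by side, the two members are about the same in the share of its change in bond order that C8-H2 has made, the share of its change in bond order that C2-H2 has made, the charge on H2, the charge on C2 and the charge on C8, all at the transition state. As for the place on the path, the transition state is late in both members. Where the step ends: the reaction energy in electronic energy between the minima at the two ends of the path at ωB97M-V/def2-TZVP//B3LYP-D3(BJ)/def2-SVP in the gas phase for the hydrogen member, 60.9 kcal/mol, and that for the methyl member, 60.6 kcal/mol, are about the same. With the geometry's own method the calculation gives a barrier for the methyl member of 72.7 kcal/mol in electronic energy above the minimum at the reactant end of the path at B3LYP-D3(BJ)/def2-SVP in the gas phase. Beside it stands a barrier for the hydrogen member of 72.8 kcal/mol in electronic energy above the minimum at the reactant end of the path at B3LYP-D3(BJ)/def2-SVP in the gas phase.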